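A: Look at the structures: `O(C(=O)c1c2cc(ccn2c(C(=O)/[CH:3]=[CH:1]/c2ccc(OC)cc2)c1)OC)CC.[cH:8]1[cH:5][cH:6][cH:7]o1>>c1c(OC)ccn2c(C(=O)[C@@H:3]3[C@H:1]([C@H:8]4[CH:5]=[CH:6][C@@H:7]3O4)c3ccc(cc3)OC)cc(c12)C(=O)OCC`. The forecaster thought the furan would be a poor diene because it should sacrifice the stabilisation of its ring.

B: What did it have to go on?

A: The forecaster was shown the drawings, the changing bonds, the method and what was asked, and no number.

B: Which alkene carbon did it pick as the point of attack?

A: The forecaster reasoned that the ketone carbonyl should activate the alkene and make C1 the electrophilic end. It reasoned that the electron-rich furan carbon C8 should bond ahead of C7 attacking C3.

B: Does the para-methoxyphenyl group on C1 interfere?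

A: The forecaster argued that this group should donate electrons into the enone and lower its electrophilicity. The forecaster reasoned that the imbalance between the new bonds should shrink without reversing because C3 could carry some enolate-like character.

B: Which lengths did it commit to?

A: The forecaster expected C1-C8 to be the shorter new bond at the transition state and C3-C7 the longer one.

B: And the height of the barrier?

A: The forecaster reasoned that a simple acrylic acceptor with furan would serve as a yardstick. It reasoned that lost conjugation in this disubstituted alkene should raise the barrier above that yardstick. It thought attractive dispersion between the two partners should offset part of the increase.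

B: Now the calculation. What is the step?

A: As drawn, the step is a Diels-Alder reaction.

B: What supplies the numbers?

A: Both geometries and energies are those of OrbMol v2 (a neural network potential). The potential was fitted to ωB97M-V with def2-TZVPD. A small network trained on related steps at the potential's target DFT level corrected geometries and energies alike. Numbers mean gas-phase electronic energy, measured from the separated molecules.

B: How large is the barrier, then?

A: This step has an activation barrier of 21.1 kcal/mol. The blind guess of 22.0 kcal/mol for the barrier lay 0.9 kcal/mol too high. The path was traced from a single initial conformer.

B: What separates the two sides?

A: For the overall step, the calculation returns an energy change of -8.6 kcal/mol between the isolated, relaxed molecules of the two sides.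

B: How do the bonds of the two reactants look at the transition state?

A: Charges and Wiberg bond orders are those of GFN2-xTB. The alkene carbons show a bond order of 1.38 for C3-C1 at the saddle point. The furan ring shows a bond order of 1.28 for C8-C5, a bond order of 1.56 for C5-C6 and a bond order of 1.31 for C6-C7.

B: And the two new bonds?

A: Here the saddle point shows a bond order of 0.40 for C1-C8 and a bond order of 0.33 for C3-C7.

B: Which distances go with those?

A: The optimised transition state has C1-C8 at 2.04 Å in the transition structure. The guess of 2.10 Å for C1-C8 proved 0.06 Å too long.

B: And that bond in the product?

A: Here the structure shows C1-C8 measuring 1.56 Å at the path's product end.

B: What about C3-C7 in the product?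

A: That one comes to a C3-C7 distance of 1.57 Å at the product end of the path.

B: And at the saddle point?

A: The saddle point has C3-C7 measuring 2.16 Å in the transition structure. The guess of 2.35 Å for C3-C7 came out 0.19 Å too long. The carbonyl group on the alkene lies away from the diene (exo), and the other approach is not told here.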